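`CO[C:8]1=[N:2][C@@H:1](c2ccoc2)[CH2:7]1>>CO[C:8](/[N:2]=[CH:1]/c1ccoc1)=[CH2:7]`

`CO[C:8]1=[N:2][C@H:1](C2OCCO2)[CH2:7]1>>CO[C:8](/[N:2]=[CH:1]/C1OCCO1)=[CH2:7]`

The two reactions drawn here belong to one class: read from left to right, each is a four-electron ring opening of a 1-azetine.

The single change between the two structures is the group on C1: the 3-furyl member carries a 3-furyl group there, and the 1,3-dioxolan-2-yl member a 1,3-dioxolan-2-yl group. The 3-furyl group is a five-membered ring of four carbons and one oxygen with two carbon-carbon double bonds, joined through a carbon that has no bond to the oxygen. The 1,3-dioxolan-2-yl group is a five-membered ring of three carbons and two oxygens, all single bonds, joined through the carbon that holds both oxygens. Each reactant is a four-membered ring of one nitrogen and three carbons. C1 bears the group and a hydrogen, N2 is double-bonded to C8, C8 bears a methoxy group, and C7 is a methylene joined to both C8 and C1. In both reactions C7-C1 breaks. C7-C8 rises to a double bond, N2-C1 rises to a double bond, and C8-N2 drops to a single bond. The changed group sits directly on a reacting atom, C1. Each product is an open chain: a terminal methylene C7 double-bonded to C8, which keeps the methoxy group, then N2, double-bonded to C1, which keeps its hydrogen and the group.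

One set of geometries, from the gas phase, serves both media; either member's barrier starts from the reactant at its lowest located minimum; a gap is called only where it is larger than 1.0 kcal/mol; the kind of energy and the level stay the same throughout: electronic energy, at B3LYP-D3(BJ)/def2-SVP.

The barriers in the gas phase are 28.7 kcal/mol for the 3-furyl member and 38.1 kcal/mol for the 1,3-dioxolan-2-yl member: the two lie 9.4 kcal/mol apart, and the 3-furyl member has the lower barrier.

In a conductor-like polarizable continuum model of acetonitrile the barrier is 29.3 kcal/mol for the 3-furyl member and 38.0 kcal/mol for the 1,3-dioxolan-2-yl member, a gap of 8.7 kcal/mol with the 3-furyl member as the lower.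

Set against the gas phase, the conductor-like model of acetonitrile moves the 3-furyl member's barrier by +0.6 kcal/mol and the 1,3-dioxolan-2-yl member's by -0.1 kcal/mol; the gap, the 1,3-dioxolan-2-yl member's barrier less the 3-furyl member's, goes from +9.4 kcal/mol to +8.7 kcal/mol: a move of 0.7 kcal/mol.

Taking the counted pairs of the class together, 399 pairs of 336 reactions, a barrier's move has a median size of 0.4 kcal/mol, a gap's move one of 0.4 kcal/mol, and eight of ten gaps move by no more than 0.9 kcal/mol; among the 266 pairs with a called gap in the gas phase the order is the same in the conductor-like model of acetonitrile for 248, the other way round for none and too close to call for 18; the count holds this pair too.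

With a further pair of the class in view, take the gap in the gas phase as the estimate of the gap in the conductor-like model of acetonitrile, usually to within 0.9 kcal/mol; a barrier by itself moves by 0.4 kcal/mol in the median, no further than a gap (0.4 kcal/mol); none of these numbers says how accurate the continuum model is.

The gap of this pair moves by 0.7 kcal/mol, which lies within the 0.9 kcal/mol of eight in ten; the 3-furyl member has the lower barrier in the gas phase and in the conductor-like model of acetonitrile alike: the order holds.

How often such an estimate holds was counted on some computed cases of the class; for further cases it may hold less often.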